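A: Start at the reactant end, with every bond as drawn. The reactant is `C[c:9]1[c:5](N)o[nH:7][c:3]1=[O:8]`, a ring of five atoms. Going round it: C9 carries the methyl group, C5 carries the amino group, then comes the ring oxygen, then N7 with its hydrogen, then C3 with the exocyclic O8, and C3 is joined back to C9.

B: And the product?

A: It is `C[C:9]([C@:5]1(N)O[NH:7]1)=[C:3]=[O:8]`. N7 has left C3 and now sits on C5, so C5, the ring oxygen and N7 make a ring of three atoms. C3 remains attached to C9 and O8 alone.

B: Then let me list the changes as drawn. N7-C5 forms. N7-C3 breaks. C3-C9 rises to a double bond, and C5-C9 drops to a single bond. Which atoms take part in the shift itself?

A: N7, C3, C9 and C5. They make a ring of four atoms at the transition state, with N7 passing from one carbon to the other across C9.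

B: Good. Then I have three questions. Do the two bonds at N7 change together or one after the other? Where on the path does the transition state lie? How high is the barrier?

A: Two conventions are needed. For the energies, energies are given in electronic energy at B3LYP-D3(BJ)/def2-SVP in the gas phase, unless something else is named, and a barrier is counted from the minimum at the reactant end of the path. For the bonding, bond orders are Wiberg bond orders in the IAO basis and charges are IAO charges.

B: Take the sequence.

A: The calculation gives a clear sequence: along the path N7-C3 changes before N7-C5.

B: Then show me a place in the middle of the stretch. I want to see how N7 stands to each of its two carbons there, and what that costs.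

A: The calculation finds that at 48% of the stretch of the path in which the bonds change the electronic energy at B3LYP-D3(BJ)/def2-SVP in the gas phase is 66.1 kcal/mol above the minimum at the reactant end of the path, with N7-C5 at 2.00 Å (bond order 0.19), N7-C3 at 2.02 Å (0.45).

B: So N7 is held by both carbons at once. Where is the top of the path from there?

A: According to the calculation, the transition state lies at 64% of the stretch of the path in which the bonds change.

B: Now a place beyond the top. What I want to look at is the closing of the small ring at C5, and what remains between N7 and C3.

A: On the product side of the top, at 75% of the stretch of the path in which the bonds change the electronic energy at B3LYP-D3(BJ)/def2-SVP in the gas phase is 68.1 kcal/mol above the minimum at the reactant end of the path, with N7-C5 at 1.72 Å (bond order 0.62), N7-C3 at 2.20 Å (0.17).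

B: That leaves the height. Count it for me from the reactant end, as you said.

A: For the shift of N7 the calculation gives a barrier of 71.0 kcal/mol in electronic energy above the minimum at the reactant end of the path at B3LYP-D3(BJ)/def2-SVP in the gas phase.

B: And with the second method on the same geometries?

A: There the calculation gives a barrier of 69.5 kcal/mol in electronic energy above the minimum at the reactant end of the path at ωB97M-V/def2-TZVP//B3LYP-D3(BJ)/def2-SVP in the gas phase.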